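Before any number, what can be trusted is the drawing. In `Fc1c(F)c(F)c([S@:6](=[O:4])[S:5][CH2:1]c2ccccc2)c(F)c1F` a benzyl group sits on S5, while S6 carries O4 and a pentafluorophenyl group. In `c1ccc([CH2:1][S:5][S@@:6](C2CC2)=[O:4])cc1` the benzyl group on S5 and O4 on S6 are as before, and a cyclopropyl group stands on S6. The pentafluorophenyl step is drawn as `Fc1c(F)c(F)c([S@:6](=[O:4])[S:5][CH2:1]c2ccccc2)c(F)c1F>>Fc1c(F)c(F)c([S:6][OH:4])c(F)c1F.c1ccc([CH:1]=[S:5])cc1`. O4 takes H1 from C1: H1-O4 forms, H1-C1 breaks and S5-S6 breaks, and the reacting atoms form a ring of five atoms at the transition state. The one change sits on S6, an atom that loses its bond to S5. O4, the atom that takes H1, is bonded to S6.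

What should such a change do to the barrier? The forecaster reasoned that a pentafluorophenyl group would make O4 a weaker base and slow the proton transfer. The forecaster argued that negative charge should collect on S6 as S5-S6 breaks, and that the pentafluorophenyl ring would accommodate it while a cyclopropyl group would not. The forecaster expected the pentafluorophenyl group to weaken S5-S6 in the reactant as well. The forecaster judged that these effects would outweigh the loss of basicity at O4. The forecaster concluded that the pentafluorophenyl member would have the lower barrier, and it guessed a size for the gap.

Energies are given in electronic energy at ωB97M-V/def2-TZVP//B3LYP-D3(BJ)/def2-SVP in the gas phase and a barrier is counted from the reactant at its lowest located minimum, unless something else is named. On the order of the two barriers, the blind forecast that the pentafluorophenyl member would have the lower barrier does not hold: the barrier in electronic energy above the reactant at its lowest located minimum at ωB97M-V/def2-TZVP//B3LYP-D3(BJ)/def2-SVP in the gas phase for the pentafluorophenyl member, 28.3 kcal/mol, is higher than that for the cyclopropyl member, 26.3 kcal/mol. The blind forecast of 2.5 kcal/mol for the gap by which the pentafluorophenyl member would lie below the other, both barriers taken in electronic energy above the reactant at its lowest located minimum at ωB97M-V/def2-TZVP//B3LYP-D3(BJ)/def2-SVP in the gas phase, came out 4.5 kcal/mol too large. Stated from one member to the other, The barrier in electronic energy above the reactant at its lowest located minimum at ωB97M-V/def2-TZVP//B3LYP-D3(BJ)/def2-SVP in the gas phase of the cyclopropyl member lies 2.0 kcal/mol below that of the pentafluorophenyl member.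

What has to be known next is what each transition state looks like, and that needs a definition: the bond orders are of Wiberg's kind, in the IAO basis, at B3LYP-D3(BJ)/def2-SVP. The group stands on S6. What has happened at S5-S6, the bond that S6 loses? The two members are about the same in the S5-S6 distance and the share of its change in bond order that S5-S6 has made, all at the transition state.

O4 is the neighbour of S6. How far has H1-O4 come? The share of its change in bond order that H1-O4 has made at the transition state of the pentafluorophenyl member, 47%, is smaller than that at the transition state of the cyclopropyl member, 53%, and H1-O4 at the transition state of the pentafluorophenyl member, 1.28 Å, is longer than that bond at the transition state of the cyclopropyl member, 1.23 Å.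

C1 is the atom that H1 leaves. How far has H1-C1 come? The share of its change in bond order that H1-C1 has made at the transition state of the cyclopropyl member, 55%, is larger than that at the transition state of the pentafluorophenyl member, 49%, and H1-C1 at the transition state of the cyclopropyl member, 1.37 Å, is longer than that bond at the transition state of the pentafluorophenyl member, 1.33 Å.

Those are comparisons across the pair. What about the bonds within each member? At the transition state of the pentafluorophenyl member, H1-C1 and H1-O4 are about equally far along, and H1-O4 and S5-S6 are about equally far along at the transition state of the pentafluorophenyl member. H1-C1 and H1-O4 are about equally far along at the transition state of the cyclopropyl member. Where do the saddle points stand on the path? The transition state is central in both members.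

A barrier is only one end of the question. Where does each step end? The reaction energy in electronic energy between the separate, relaxed molecules of the two sides at ωB97M-V/def2-TZVP//B3LYP-D3(BJ)/def2-SVP in the gas phase for the cyclopropyl member, 17.0 kcal/mol, is higher than that for the pentafluorophenyl member, 15.5 kcal/mol. For the method behind the geometries, the barrier in electronic energy above the reactant at its lowest located minimum at B3LYP-D3(BJ)/def2-SVP in the gas phase for the cyclopropyl member, 15.1 kcal/mol, is lower than that for the pentafluorophenyl member, 17.5 kcal/mol.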